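Look at the two molecules as drawn, `COCc1cccc([C:1]#[N+:9][S-:4])c1` and `Br[C:5]#[CH:2]`. In the first, C1 carries the aryl ring, and that ring has a methoxymethyl group on it. C1 is bonded to N9, and N9 to S4. N9 has a formal positive charge, S4 has a formal negative charge, and S4 carries no substituent. In the second molecule a triple bond joins C5 and C2, with a bromine on C5 and a hydrogen on C2.

So which end meets which? You have two choices. On the substituted carbon at carbon path, C1-C5 and S4-C2 form, giving `COCc1cccc(-[c:1]2[n:9][s:4][cH:2][c:5]2Br)c1`, with the bromine on the ring carbon beside C1. On the substituted carbon at sulfur path, C1-C2 and S4-C5 form, giving `COCc1cccc(-[c:1]2[cH:2][c:5](Br)[s:4][n:9]2)c1`, with the bromine on the ring carbon beside S4. Each product holds a five-membered ring of three carbons, one nitrogen and one sulfur.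

What would you expect from these structures alone? The forecaster reasoned that the sulfur end would be soft and electron rich. The forecaster thought that the bromine-bearing carbon would be slightly more attractive to that sulfur end. It argued that forming C1-C5 would bring the aryl ring and the bromine into the same region of the new ring. It reasoned that forming S4-C5 would leave the bromine beside a sulfur with no substituent. It thought that C1 would then meet the small hydrogen-bearing end at C2. The forecaster judged that both effects would pull the same way and that bromine would be a weak director. The forecaster expected that the substituted carbon at sulfur path would have the lower barrier, and it guessed a value for the gap.

What follows is electronic energy at ωB97M-V/def2-TZVP on geometries from B3LYP-D3(BJ)/def2-SVP in the gas phase wherever nothing else is named, with each barrier counted from the separated molecules. The blind forecast that the substituted carbon at sulfur path would have the lower barrier does not hold: the barrier in electronic energy above the separated molecules at ωB97M-V/def2-TZVP//B3LYP-D3(BJ)/def2-SVP in the gas phase on the substituted carbon at carbon path, 10.8 kcal/mol, is lower than that on the substituted carbon at sulfur path, 11.9 kcal/mol. On the size of the gap, the blind forecast of 1.5 kcal/mol for the gap by which the substituted carbon at sulfur path would lie below the other, both barriers taken in electronic energy above the separated molecules at ωB97M-V/def2-TZVP//B3LYP-D3(BJ)/def2-SVP in the gas phase, came out 2.6 kcal/mol too large.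

How do the two products compare? The reaction energy in electronic energy between the separate, relaxed molecules of the two sides at ωB97M-V/def2-TZVP//B3LYP-D3(BJ)/def2-SVP in the gas phase on the substituted carbon at sulfur path, -90.6 kcal/mol, and that on the substituted carbon at carbon path, -90.4 kcal/mol, are about the same.

Where do the two paths stand against each other? The substituted carbon at carbon path is favoured over the substituted carbon at sulfur path, of the paths computed, and the barrier in electronic energy above the separated molecules at ωB97M-V/def2-TZVP//B3LYP-D3(BJ)/def2-SVP in the gas phase of the substituted carbon at carbon path lies 1.1 kcal/mol below that of the substituted carbon at sulfur path.

Now to the transition states themselves. The charges are IAO charges and the bond orders are of Wiberg's kind, in the IAO basis, at B3LYP-D3(BJ)/def2-SVP. Where on the way from reactants to product do they stand? The transition state is early in both paths. The two paths are about the same in the mean share of their change in bond order that the two forming bonds have made, the charge on C1 and the charge on S4, all at the transition state.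

What can you still tell apart, then? Begin with the two new bonds of each path. S4-C2 and C1-C5 are about equally far along at the transition state of the substituted carbon at carbon path. Turn to the other branch of the fork: at the transition state of the substituted carbon at sulfur path, C1-C2 and S4-C5 are about equally far along. How even is each closure in numbers? The synchronicity at the transition state of the substituted carbon at carbon path, 0.89, is smaller than that at the transition state of the substituted carbon at sulfur path, 0.98.

Next, look at the two carbons that came from the triple bond. The calculation has a charge of -0.25 e on C2 at the transition state of the substituted carbon at sulfur path, beside a charge of -0.17 e on C5. Across the fork stand a charge of -0.23 e on C5 at the transition state of the substituted carbon at carbon path, beside a charge of -0.20 e on C2.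

One more pair of barriers remains for you to read, taken on the geometry's own footing: the barrier in electronic energy above the separated molecules at B3LYP-D3(BJ)/def2-SVP in the gas phase on the substituted carbon at sulfur path, 7.9 kcal/mol, and that on the substituted carbon at carbon path, 7.2 kcal/mol, are about the same.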